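`CC/[CH:9]=[N+:4](\C)[CH2-:3].CC[C:7]#[C:6]C`

Exam question: how does the barrier of the cycloaddition of an azomethine ylide to an internal alkyne respond when the group on C7 is ethyl, methoxy, methylthio or hydroxymethyl, and which other computed quantities go with it?

The ylide is the same in all four members: in `CC/[CH:9]=[N+:4](\C)[CH2-:3]`, C9 carries an ethyl group and a hydrogen, N4 carries a methyl group and the formal positive charge, and C3 is the bare methylene end with the formal negative charge. The alkynes are `CC[C:7]#[C:6]C`, `CO[C:7]#[C:6]C`, `CS[C:7]#[C:6]C` and `C[C:6]#[C:7]CO`. In each of them C6 bears a methyl group, and C7 bears the group that varies.

The reaction as drawn for the ethyl member is `CC/[CH:9]=[N+:4](\C)[CH2-:3].CC[C:7]#[C:6]C>>CC[C@H:9]1[N:4](C)[CH2:3][C:6](C)=[C:7]1CC`. Two bonds form in every member, C9-C7 and C3-C6, and the product is a five-membered ring holding C9, N4, C3, C6 and C7. As drawn, C9-N4 drops to a single bond and C7-C6 ends as a double bond. At the transition state the reacting atoms form a ring of five atoms in all four members.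

The difference between the members therefore sits directly on a reacting atom, on the carbon that bonds to C9 with its ethyl group. By the atom attached to C7, the members fall into three groups as drawn. The ethyl and hydroxymethyl members join C7 to a methylene carbon, and the hydroxymethyl member has its oxygen one carbon away from C7. The methoxy member joins C7 to oxygen, and the methylthio member joins it to sulfur.

From the structures alone, a forecaster arrived at a ranking of the barriers. The forecaster reasoned that the ylide would be the electron-rich, high-lying partner. The forecaster reasoned that the barrier would fall as the alkyne became poorer in electrons or easier to polarize toward C3, and that it would rise as the alkyne became richer in electrons. A second factor should be the meeting of the ethyl group on C9 with the group on C7. The forecaster judged that the ethyl member would serve as the plain reference. The forecaster expected that the hydroxymethyl member would have the lowest barrier, since its oxygen should pull density from the triple bond and its hydroxyl hydrogen could point toward the ylide. The forecaster expected that the methoxy member would have the highest barrier, since an oxygen lone pair in conjugation should raise the empty orbital of the alkyne and should make C6 the electron-rich end. The forecaster reasoned that sulfur would be a weaker lone-pair donor and more polarizable, so that the mismatch in the methylthio member should be milder. The forecaster expected that the methylthio member would still lie above the ethyl member, since its group on C7 would sit next to the ethyl group on C9. The expected rising order would run hydroxymethyl, ethyl, methylthio, methoxy.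

How high are the barriers? The level is ωB97M-V/def2-TZVP//B3LYP-D3(BJ)/def2-SVP in the gas phase, the energies are given in electronic energy and a barrier is counted from the separated molecules, unless something else is named. Concerning the order of the four barriers, the blind forecast that the barriers would rise in the order the hydroxymethyl member, the ethyl member, the methylthio member and the methoxy member does not hold: in rising order of the barrier in electronic energy above the separated molecules at ωB97M-V/def2-TZVP//B3LYP-D3(BJ)/def2-SVP in the gas phase: the methylthio member, -3.8 kcal/mol; the hydroxymethyl member, -2.0 kcal/mol, and the methoxy member, -1.0 kcal/mol, about the same; the ethyl member, 0.8 kcal/mol. The four members span a range of 4.6 kcal/mol between the lowest and the highest value of the barrier in electronic energy above the separated molecules at ωB97M-V/def2-TZVP//B3LYP-D3(BJ)/def2-SVP in the gas phase in the series.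

Now the reaction energies. In rising order of the reaction energy in electronic energy between the separate, relaxed molecules of the two sides at ωB97M-V/def2-TZVP//B3LYP-D3(BJ)/def2-SVP in the gas phase: the methoxy member, -99.9 kcal/mol; the methylthio member, -93.3 kcal/mol; the hydroxymethyl member, -91.2 kcal/mol, and the ethyl member, -90.9 kcal/mol, about the same.

Does the reaction energy go along with the barrier here?

Among the four members, in three of the four pairs that differ in both, the lower barrier in electronic energy above the separated molecules at ωB97M-V/def2-TZVP//B3LYP-D3(BJ)/def2-SVP in the gas phase goes with the lower reaction energy between the separate, relaxed molecules of the two sides, in the other one with the higher; in one further pair the barrier differs though the reaction energy does not.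

The transition states come next. The bond orders are of Wiberg's kind, in the IAO basis and the charges are IAO charges, at B3LYP-D3(BJ)/def2-SVP. The transition state is early in all four members.

Each new bond can be followed member by member. C9-C7 stands at 17% of its change in bond order at the transition state of the ethyl member, and C3-C6 stands at 19% of its change in bond order. With a hydroxymethyl group on C7, C9-C7 stands at 15% of its change in bond order at the transition state of the hydroxymethyl member, while C3-C6 stands at 17% of its change in bond order. With sulfur on C7, C9-C7 stands at 11% of its change in bond order at the transition state of the methylthio member, and C3-C6 stands at 15% of its change in bond order. For the methoxy group on C7, C9-C7 stands at 14% of its change in bond order at the transition state of the methoxy member, and C3-C6 stands at 12% of its change in bond order. At the transition state of the ethyl member, C3-C6 and C9-C7 are about equally far along, and C3-C6 and C9-C7 are about equally far along at the transition state of the hydroxymethyl member. C3-C6 and C9-C7 are about equally far along at the transition state of the methylthio member, and C9-C7 and C3-C6 are about equally far along at the transition state of the methoxy member.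

What remains is the charge on the reacting carbons. The two ylide carbons appear as C9 with a charge of -0.15 e at the transition state of the ethyl member and C3 with a charge of -0.33 e. The hydroxymethyl member has C9 with a charge of -0.16 e at the transition state of the hydroxymethyl member and C3 with a charge of -0.33 e. The methylthio member has C9 with a charge of -0.15 e at the transition state of the methylthio member and C3 with a charge of -0.33 e. The methoxy member has C9 with a charge of -0.15 e at the transition state of the methoxy member and C3 with a charge of -0.34 e.

On the alkyne side, the carbon that bears the varied group shows C7 with a charge of -0.11 e at the transition state of the ethyl member and C7 with a charge of -0.13 e at the transition state of the hydroxymethyl member. With sulfur or oxygen attached, that carbon shows C7 with a charge of -0.28 e at the transition state of the methylthio member and C7 with a charge of 0.08 e at the transition state of the methoxy member. The carbon that bears the methyl group remains. In rising order of the charge on C6 at the transition state: the methoxy member, -0.16 e; the ethyl member, -0.08 e, and the methylthio member, -0.08 e, and the hydroxymethyl member, -0.07 e, about the same.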